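`COC[Si:2](C)(C)[CH2:8][C:3]#[N:7]`

Let me look at the silicon first. Si2 carries two methyl groups, a methoxymethyl group and the methylene carbon C8. C8 is bonded to the cyano carbon C3, and C3 is bonded to the terminal nitrogen N7. So silicon sits on the carbon next to the cyano group, and N7 carries nothing but its bond to C3. Here is the step: `COC[Si:2](C)(C)[CH2:8][C:3]#[N:7]>>COC[Si:2](C)(C)[N:7]=[C:3]=[CH2:8]`. I read the right side against the left. Si2-C8 breaks. Si2-N7 forms. C8-C3 rises to a double bond. C3-N7 is drawn triple on the left and double on the right. The silicon group has gone from one end of the three-atom chain C8, C3, N7 to the other end. The step drawn here, read from left to right, is a 1,3 shift of silicon from carbon to nitrogen in alpha-silyl nitriles.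

Three things are open. How high is the saddle point of this step? What does a change of level do to that barrier? What does the reaction energy come to at each level? I settle the footing before any number. The saddle point and the minima on both sides were optimised at B3LYP-D3(BJ)/def2-SVP, and every other level is a single point on those geometries. The level is B3LYP-D3(BJ)/def2-SVP in the gas phase, the energies are given in electronic energy and a barrier is counted from the reactant at its lowest located minimum, unless something else is named.

I keep the geometries and change the level. I start with the shift to the first of the other two levels. With B3LYP-D3(BJ)/def2-SVP as the reference, M06-2X/6-31G(d)//B3LYP-D3(BJ)/def2-SVP gives a barrier, counted from the reactant at its lowest located minimum, that is 1.4 kcal/mol lower, in electronic energy in the gas phase. Now I stay with the same functional and take the second one, with its other basis set. With B3LYP-D3(BJ)/def2-SVP as the reference, M06-2X/def2-TZVP//B3LYP-D3(BJ)/def2-SVP gives a barrier, counted from the reactant at its lowest located minimum, that is 3.3 kcal/mol lower, in electronic energy in the gas phase.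

Now I want the barriers themselves, in the same order, with the geometry's own level in front. With the saddle point and the minima on both sides kept as optimised at B3LYP-D3(BJ)/def2-SVP, the barrier in electronic energy above the reactant at its lowest located minimum in the gas phase comes to 53.0 kcal/mol at B3LYP-D3(BJ)/def2-SVP, 51.6 kcal/mol at M06-2X/6-31G(d) and 49.7 kcal/mol at M06-2X/def2-TZVP.

I turn to the other end of the path and take the product against the reactant, level by level. I note down a reaction energy that comes to 8.3 kcal/mol between the reactant and the product, each at its lowest located minimum, in electronic energy at B3LYP-D3(BJ)/def2-SVP in the gas phase. Next I note a reaction energy that comes to 12.2 kcal/mol between the reactant and the product, each at its lowest located minimum, in electronic energy at M06-2X/6-31G(d)//B3LYP-D3(BJ)/def2-SVP in the gas phase. The final entry is a reaction energy that comes to 8.4 kcal/mol between the reactant and the product, each at its lowest located minimum, in electronic energy at M06-2X/def2-TZVP//B3LYP-D3(BJ)/def2-SVP in the gas phase.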